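`CC(C)c1cccc(c1NC(=O)[NH:7][c:3]1[n:1](-[c:10]2[cH:4]ccc[c:2]2[CH3:8])[c:5]2[cH:6]cccc2n1)C(C)C`

We start at the bond N1-C10, which ties the benzimidazole nitrogen to the tolyl ring.

`CC(C)c1cccc(c1NC(=O)[NH:7][c:3]1[n:1](-[c:10]2[cH:4]ccc[c:2]2[CH3:8])[c:5]2[cH:6]cccc2n1)C(C)C`

The motion is a rotation around the bond between two aromatic rings, by way of the flat form. Next to the axis, C3 bears a nitrogen substituent, C5 belongs to a fused ring, C2 bears a methyl group and C4 bears a hydrogen.

The forecaster saw a biaryl-like axis and reasoned that the splayed exterior angles of the five-membered ring left more room than a true biphenyl offers. In the passage, the forecaster pictured the methyl on C2 pressing against the ring-fusion region and H6, while H4 on C4 had to slip past C3 and N7. The urea was assumed to fold, its far nitrogen-hydrogen bonded to the ring nitrogen beside C3, which pointed the hydrogen on N7 toward the tolyl ring. That hydrogen was thought to collide with H4 in the passage, though methyl against H6 was judged the larger contact. Relief seemed available through widening angles at N1 and C10, bending the methyl out of plane and turning the urea a little. The forecaster settled on a moderate barrier, above a simple aryl azole and beneath a hindered biphenyl, and on a strongly twisted start, short of perpendicular, biased by the ring faces and the urea contact.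

The source of both energies and geometries is OrbMol v2, a neural network potential. We now follow the rings along the path on the whiteboard. At the top C3 faces C4 and C5 faces C2. The angle between the two ring planes moves from about 70° through 12° at the top to about 80°. For the twist at the start the forecast stood at 75°, about 5° too wide. The potential aims to copy ωB97M-V in def2-TZVPD. We stop at the transition state and read off the atoms. The dihedral angle C3-N1-C10-C2 measures -172° at the top. On the edge where C3 faces C4, the closest contact at the top is N7···H4 at 2.03 Å. Where C5 passes C2, the nearest approach is H6···H8 at 1.87 Å. N1-C10 runs from 1.43 Å through 1.46 Å at the top to 1.43 Å. At the outset the angle C5-N1-C10 is 126°, at the top 131°, at the finish 125°.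

Barriers start from the first minimum, as gas-phase electronic energy. The passage demands a climb of 31.0 kcal/mol to the saddle point. The path was traced from one initial conformer. The forecast of 16.0 kcal/mol for the barrier ended up 15.0 kcal/mol too low. The end lies at 0.4 kcal/mol against the start, which counts as level. Only this passage was computed, not the one that brings C3 past C2.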